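`[CH3:8][OH:4].c1cc(C[CH:6]=[O:2])ccn1`

Bonds H8-C6 and H4-O2 form, and bonds H8-C8 and O4-H4 break: on which molecules does this happen in `[CH3:8][OH:4].c1cc(C[CH:6]=[O:2])ccn1>>[CH2:8]=[O:4].c1cc(C[CH2:6][OH:2])ccn1`?

The step drawn here, read from left to right, is an uncatalysed transfer of two hydrogens from an alcohol to a carbonyl group.

Which molecule gives up the two hydrogens? The alcohol is methanol, `[CH3:8][OH:4]`. Its carbon C8 carries three hydrogens, H8 among them, and is bonded to the oxygen O4, which carries H4. The two hydrogens that change partners sit on neighbouring atoms of this one molecule: H8 on C8 and H4 on O4. The other two hydrogens on C8 belong to none of the bonds that change.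

Which molecule takes them up? The carbonyl partner is the aldehyde `[O:2]=[CH:6]Cc1ccncc1`. Its carbonyl carbon C6 bears the double bond to O2, one hydrogen and a methylene group. O2 has no other neighbour. The methylene group links C6 to a pyridine ring, a six-membered ring with one nitrogen, at the ring carbon opposite that nitrogen. Neither the methylene group nor the ring holds a bond that changes.

What happens between the carbon and oxygen atoms? In the alcohol, C8-O4 rises to a double bond. In the aldehyde, C6-O2 drops to a single bond. No bond forms between a heavy atom of one molecule and a heavy atom of the other: H8 and H4 are the sole atoms that change molecule.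

What is new in the products? Methanol has become formaldehyde, `[CH2:8]=[O:4]`, in which C8 bears two hydrogens and a double bond to O4. The aldehyde has become the alcohol `[OH:2][CH2:6]Cc1ccncc1`, in which C6 bears two hydrogens and O2 bears the former H4 as a hydroxyl group.

The geometries come from B3LYP-D3(BJ)/def2-SVP; the barriers, electronic energies in the gas phase, count from the separated molecules. From B3LYP-D3(BJ)/def2-SVP to ωB97M-V/def2-TZVP this step's barrier goes from 20.9 kcal/mol to 29.6 kcal/mol: by +8.7 kcal/mol. Over 38 steps of the class, computed alike, that change has a median of +9.0 kcal/mol; its middle eight tenths run from +8.6 kcal/mol to +10.0 kcal/mol: this step lies inside that span. What to allow for on a next step of this class computed alike: 1.0 kcal/mol around the barrier at B3LYP-D3(BJ)/def2-SVP with the class's median added, as in eight of ten or more of these steps. Tried on this step: 29.9 kcal/mol expected, 29.6 kcal/mol found at ωB97M-V/def2-TZVP: off by 0.3 kcal/mol, inside the allowance.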